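The reactant `CN(C)C1(CC2CCC2)N=N1` bears two groups on one ring carbon: a dimethylamino group and a methylene group that links that carbon to a cyclobutane ring. Its reacting ring has three members, one carbon and two nitrogens. With labels, the reaction is drawn as `C[N:1](C)[C@:9]1(CC2CCC2)[N:8]=[N:6]1>>C[N:1](C)[C:9]CC1CCC1.[N:8]#[N:6]`.

As drawn, from left to right, this step is a loss of dinitrogen from a diazirine to a carbene.

Which atom carries which label? C9 is the ring carbon and has four bonded neighbours in the reactant: N1, the methylene carbon, N8 and N6. N1 is the nitrogen of the dimethylamino group. N8 and N6 are the ring nitrogens, joined to each other by a double bond.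

Which bonds are gone on the product side? C9-N8 and C9-N6 break, and the ring opens.

Which bonds are new? No bond joins a pair of atoms that stood apart in the reactant. N8-N6 rises to a triple bond, and these two nitrogens make up the separate molecule `N#N`.

What stands at C9 on the product side? In `C[N:1](C)[C:9]CC1CCC1`, C9 is the carbene carbon. It has two bonded neighbours, N1 and the methylene carbon, and carries no hydrogen.

Reaction energies are differences between the separate, relaxed molecules of the two sides; the energies are electronic, in the gas phase; one set of geometries, optimised at B3LYP-D3(BJ)/def2-SVP, serves both levels.

This step's reaction energy reads -19.0 kcal/mol at B3LYP/def2-SVP and -14.2 kcal/mol at B3LYP-D3(BJ)/def2-SVP: the reaction energy shifts by +4.8 kcal/mol.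

Among the 107 steps counted for this class, the shift has a median of +3.3 kcal/mol, eight of ten from +2.5 kcal/mol to +4.5 kcal/mol; this step is among those counted and lies over that span.

On a further step of the class, add 3.3 kcal/mol to the value at B3LYP/def2-SVP, and the result estimates its reaction energy at B3LYP-D3(BJ)/def2-SVP; the margin is 1.2 kcal/mol (how far the span above reaches from its median); that margin is on the change of level alone.

Worked on this step, -19.0 kcal/mol plus 3.3 kcal/mol makes -15.7 kcal/mol; the calculation at B3LYP-D3(BJ)/def2-SVP has -14.2 kcal/mol; 1.5 kcal/mol apart, outside the margin. For steps of this kind the more reliable ωB97M-V/def2-TZVP puts the reaction energy about 6 kcal/mol lower than B3LYP-D3(BJ)/def2-SVP does, which would make it about -20 kcal/mol for this step.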